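Student: If a paper quotes one barrier for this cycloaddition, how far does that number depend on the level it was obtained at?

Tutor: Let us look at the molecules before any number. The diene `C[C:1]1=[CH:2][CH:9]=[CH:5]C1` is a five-membered carbon ring. Its conjugated chain runs C1, C2, C9, C5. C1 carries a methyl group, C5 carries only hydrogen, and one methylene group links these two ends. The partner `FC(F)(F)[CH:4]=[O:8]` is an aldehyde. Its carbon C4 bears the trifluoromethyl group and is doubly bonded to O8.

The product `C[C@@:1]12C[C@@H:5]([CH:9]=[CH:2]1)[O:8][C@H:4]2C(F)(F)F` tells which bonds change. C1-C4 forms, and C5-O8 forms. C1-C2 drops to a single bond, and C9-C5 drops to a single bond. C4-O8 drops to a single bond as well. C2-C9 rises to a double bond. The methyl-bearing carbon is thus joined to the carbon that holds the trifluoromethyl group, while the oxygen goes to the unsubstituted end. At the saddle point the reacting atoms form a ring of six atoms, in the endo arrangement.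

The saddle point and the minima on both sides were optimised at B3LYP-D3(BJ)/def2-SVP in the gas phase. The other two levels are single points on those structures. How high is the barrier? What does each other level do to it?

One convention comes before the energies: unless something else is named, an energy here is an electronic energy at B3LYP-D3(BJ)/def2-SVP in the gas phase, and a barrier is counted from the separated molecules.

Now the shifts, with the other basis set taken before the other functional. In electronic energy in the gas phase, the change from B3LYP-D3(BJ)/def2-SVP to B3LYP-D3(BJ)/def2-TZVP//B3LYP-D3(BJ)/def2-SVP raises the barrier, counted from the separated molecules, by 5.1 kcal/mol. Next, in electronic energy in the gas phase, the change from B3LYP-D3(BJ)/def2-SVP to PBE0-D3(BJ)/def2-SVP//B3LYP-D3(BJ)/def2-SVP lowers the barrier, counted from the separated molecules, by 2.7 kcal/mol.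

The barriers themselves come in the same order of levels: keeping the structures of the saddle point and of the minima on both sides as B3LYP-D3(BJ)/def2-SVP gave them, the barrier in electronic energy above the separated molecules in the gas phase is 6.1 kcal/mol at B3LYP-D3(BJ)/def2-SVP, 11.2 kcal/mol at B3LYP-D3(BJ)/def2-TZVP and 3.4 kcal/mol at PBE0-D3(BJ)/def2-SVP.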